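The drawing `CC(C)(C)/[CH:3]=[CH:1]\[CH2:6][B:7](C)C>>CC(C)(C)[C@H:3]([B:7](C)C)[CH:1]=[CH2:6]` puts a dimethylboryl group on the methylene carbon C6. C6 is joined to C1, C1 is double-bonded to C3, and C3 carries a tert-butyl group, cis to C6 across that double bond. The step drawn here, read from left to right, is a 1,3-borotropic shift of an allylboron compound. What has to change? B7-C3 forms and B7-C6 breaks. C6-C1 rises to a double bond and C1-C3 drops to a single bond.

What could be foretold from these structures alone? The forecaster reasoned that the empty orbital on boron would accept electron density from the alkene as the old bond departs. It reasoned that such a shift should therefore need less than a rearrangement of a carbon-only framework. The tert-butyl group on C3 should add a little to the climb, since the boryl group would be pushed against it. The forecaster thought that the cis placement would burden the reactant and that this burden should ease on the way to the transition state.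

The reaction energy was thought to hang on two opposing effects. The forecaster argued that leaving the cis internal alkene for a terminal vinyl group would release that burden and that the new carbon-boron bond should gain stabilisation from the vinyl pi system. A terminal alkene should be less stable than an internal one, and boron would end up on a carbon flanked by the tert-butyl group. On balance the forecaster expected the step to run mildly downhill.

Before any number, what exactly is being counted? Barriers are counted from the reactant at its lowest located minimum; unless something else is named they are given in electronic energy, in the gas phase, at ωB97M-V/def2-TZVP//B3LYP-D3(BJ)/def2-SVP. How high, then, is the saddle point? The calculation arrives at a barrier in electronic energy above the reactant at its lowest located minimum at ωB97M-V/def2-TZVP//B3LYP-D3(BJ)/def2-SVP in the gas phase that comes to 17.2 kcal/mol. The blind forecast of 14.0 kcal/mol for the barrier in electronic energy above the reactant at its lowest located minimum at ωB97M-V/def2-TZVP//B3LYP-D3(BJ)/def2-SVP in the gas phase lies 3.2 kcal/mol under the calculated value.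

Does the count depend on where it starts? The path itself yields a barrier in electronic energy above the minimum at the reactant end of the path at ωB97M-V/def2-TZVP//B3LYP-D3(BJ)/def2-SVP in the gas phase that comes to 15.8 kcal/mol.

And does it depend on the method? On the geometries optimised at B3LYP-D3(BJ)/def2-SVP, the saddle point's and those of the minima on both sides, the barrier in electronic energy above the reactant at its lowest located minimum in the gas phase comes to 19.3 kcal/mol at B3LYP-D3(BJ)/def2-SVP, 20.5 kcal/mol at B3LYP/6-31G(d), 21.3 kcal/mol at B3LYP-D3(BJ)/def2-TZVP, 15.2 kcal/mol at PBE0-D3(BJ)/def2-TZVP and 17.2 kcal/mol at ωB97M-V/def2-TZVP. What does each departure from the geometry's own level do? Going from B3LYP-D3(BJ)/def2-SVP to B3LYP/6-31G(d)//B3LYP-D3(BJ)/def2-SVP, in electronic energy in the gas phase, raises the barrier, counted from the reactant at its lowest located minimum, by 1.2 kcal/mol. In the same comparison, going from B3LYP-D3(BJ)/def2-SVP to B3LYP-D3(BJ)/def2-TZVP//B3LYP-D3(BJ)/def2-SVP, in electronic energy in the gas phase, raises the barrier, counted from the reactant at its lowest located minimum, by 2.0 kcal/mol. Finally, going from B3LYP-D3(BJ)/def2-SVP to PBE0-D3(BJ)/def2-TZVP//B3LYP-D3(BJ)/def2-SVP, in electronic energy in the gas phase, lowers the barrier, counted from the reactant at its lowest located minimum, by 4.1 kcal/mol.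

Where does the step lead? The path ends with a reaction energy of 2.5 kcal/mol in electronic energy between the minima at the two ends of the path at ωB97M-V/def2-TZVP//B3LYP-D3(BJ)/def2-SVP in the gas phase. Its two ends also show a reaction energy of 3.4 kcal/mol in electronic energy between the minima at the two ends of the path at B3LYP-D3(BJ)/def2-SVP in the gas phase. The separate molecules give a reaction energy of 0.9 kcal/mol in electronic energy between the separate, relaxed molecules of the two sides at ωB97M-V/def2-TZVP//B3LYP-D3(BJ)/def2-SVP in the gas phase. The blind forecast of -2.0 kcal/mol for the reaction energy in electronic energy between the separate, relaxed molecules of the two sides at ωB97M-V/def2-TZVP//B3LYP-D3(BJ)/def2-SVP in the gas phase lies 2.9 kcal/mol under the calculated value.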